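In `C[C@:4]1([CH:8]=O)[CH:5]=[CH:3][CH:1]=[C:7]1Oc1ccccc1>>C[C:4]1=[C:7](Oc2ccccc2)[CH:1]=[CH:3][C@@H:5]1[CH:8]=O` one bond has to be made and one has to be broken: C8-C5 forms and C8-C4 breaks. The drawing places the formyl carbon C8 on C4, a ring carbon that also bears the methyl group and carries no ring double bond. The five-membered ring runs C4, C5, C3, C1, C7, and the phenoxy group stands on C7. In the reactant the ring double bonds are C5-C3 and C1-C7; on the product side they are C4-C7 and C3-C1, and C5 carries the formyl group and a hydrogen. Within the same step, then, C4-C7 rises to a double bond, C3-C1 rises to a double bond, C5-C3 drops to a single bond and C1-C7 drops to a single bond. The step drawn here, read from left to right, is a [1,5]-sigmatropic shift of an acyl group around a cyclopentadiene ring.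

The saddle point of this shift and the minima on both sides were optimised at B3LYP-D3(BJ)/def2-SVP, and each other level discussed here is a single point on those geometries. How high does the saddle point stand above the reactant at the level of the geometry? How far does that number differ at the two other levels, and what do the three levels give for the two ends of the step? The level is B3LYP-D3(BJ)/def2-SVP in the gas phase and the energies are given in electronic energy, unless something else is named; a barrier is counted from the reactant at its lowest located minimum.

The discussion of levels opens with the shifts. The level that keeps the basis set of the geometry comes up first: in electronic energy in the gas phase, the change from B3LYP-D3(BJ)/def2-SVP to B3LYP/def2-SVP//B3LYP-D3(BJ)/def2-SVP moves the barrier, counted from the reactant at its lowest located minimum, by 0.8 kcal/mol, which counts as about the same. The other level replaces both functional and basis set: in electronic energy in the gas phase, the change from B3LYP-D3(BJ)/def2-SVP to M06-2X/6-311+G(d,p)//B3LYP-D3(BJ)/def2-SVP moves the barrier, counted from the reactant at its lowest located minimum, by 0.1 kcal/mol, which counts as about the same.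

Now the barriers themselves, in the same order of levels, for the passage of C8 from C4 to C5. The optimised structures carry a barrier in electronic energy above the reactant at its lowest located minimum at B3LYP-D3(BJ)/def2-SVP in the gas phase that comes to 14.7 kcal/mol. The first single point on them gives a barrier in electronic energy above the reactant at its lowest located minimum at B3LYP/def2-SVP//B3LYP-D3(BJ)/def2-SVP in the gas phase that comes to 13.8 kcal/mol. The second single point, on those structures again, gives a barrier in electronic energy above the reactant at its lowest located minimum at M06-2X/6-311+G(d,p)//B3LYP-D3(BJ)/def2-SVP in the gas phase that comes to 14.7 kcal/mol.

What of the two ends of the step, the reactant and the product with C8 on C5? The calculation assigns the step a -1.4 kcal/mol reaction energy in electronic energy between the separate, relaxed molecules of the two sides at B3LYP-D3(BJ)/def2-SVP in the gas phase. Beside it stands a -2.0 kcal/mol reaction energy in electronic energy between the separate, relaxed molecules of the two sides at B3LYP/def2-SVP//B3LYP-D3(BJ)/def2-SVP in the gas phase. The third value is a -1.0 kcal/mol reaction energy in electronic energy between the separate, relaxed molecules of the two sides at M06-2X/6-311+G(d,p)//B3LYP-D3(BJ)/def2-SVP in the gas phase.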